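`CC(N)(N)[CH:8]1C[CH:6]1C.[OH2:9]`

How high is the barrier of this step, and what margin do I keep for a further one of its kind?

Take the ring of reacting atoms at the saddle point: it holds four atoms, C6, C8, O9 and H9, and they come from the two molecules of this reaction: `CC(N)(N)[CH:8]1C[CH:6]1C.[OH2:9]>>CC(N)(N)[CH2:8]C[CH:6](C)[OH:9]`. This step is classed by the bonds that change in it: a carbon-hydrogen bond forms, a carbon-oxygen bond forms, a carbon-carbon bond breaks and a hydrogen-oxygen bond breaks; the other members are steps that start from two molecules, taken from a public data set and computed anew, that share this pattern. Of a structure only the changing bonds, and which of them have an atom in common, decide on membership; 10 non-hydrogen atoms is the largest member's size.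

The first molecule is a cyclopropane, and its three-membered ring consists of C6, C8 and one unlabelled methylene carbon. C8 bears one hydrogen and a carbon that carries a methyl group and two amino groups. C6 bears one hydrogen and a methyl group. The second molecule is water, with O9 as its oxygen and H9 as one of its two hydrogens. C6-C8 breaks, and the three-membered ring opens. O9-H9 breaks in the same step. The new bonds are C6-O9 and C8-H9. In the open-chain product C6 bears a hydroxyl group, C8 has the former H9 as its second hydrogen, and the former ring methylene links the two.

Both barriers count from the separated molecules, at B3LYP-D3(BJ)/def2-SVP in the gas phase, with geometries and harmonic frequencies of that level; in this class two molecules meet at the saddle point. Vibrations keep half a quantum each even at absolute zero: the zero-point energy; its change on the way to the saddle point goes into the barrier. This step's barrier: 60.9 kcal/mol in electronic energy, 59.2 kcal/mol with zero-point energy; the correction is -1.7 kcal/mol. Counted over 66 of the class's steps, the correction has a median of -3.2 kcal/mol; the middle four fifths reach from -4.1 kcal/mol to -1.3 kcal/mol; the step told here lies inside that range. With 3.2 kcal/mol taken off, the electronic barrier met the barrier with zero-point energy within 1.9 kcal/mol in at least four of five counted steps; the same serves for a further step of the class. On this step the rule predicts 57.7 kcal/mol, the calculation finds 59.2 kcal/mol, 1.5 kcal/mol away, inside the margin.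

How often such an estimate holds was counted on some computed cases of the class; for further cases it may hold less often.

This step's electronic barrier is better taken from ωB97M-V/def2-TZVP, which on the same geometries gives 68.6 kcal/mol.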